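`COC(OC)[C@@H:7]1[CH2:2][C@@H:8]2[CH:9]=[CH:5][C@H:6]1[CH:4]=[CH:1]2`

Which bonds have to be made and which broken among C8, C2, C6 and C7 in `COC(OC)[C@@H:7]1[CH2:2][C@@H:8]2[CH:9]=[CH:5][C@H:6]1[CH:4]=[CH:1]2>>COC(OC)[CH:7]=[CH2:2].[cH:8]1[cH:9][cH:5][cH:6][cH:4][cH:1]1`? The step drawn here, read from left to right, is a retro-Diels-Alder loss of an alkene from a bicyclooctadiene to an arene.

Start with the molecule on the left, a bicyclic diene. C8 and C6 are its bridgeheads, each carrying one hydrogen, and three bridges run between them: C9 and C5 joined by a double bond, C1 and C4 joined by a double bond, and C2 and C7 joined by a single bond. What sits on that last bridge? C2 is a methylene carbon, and C7 carries one hydrogen and the dimethoxymethyl group. What breaks? You lose the single bonds C8-C2 and C6-C7. What forms? You will find no pair of atoms joined on the right that was apart on the left. C7-C2 rises to a double bond, and this gives the alkene, with a methylene end at C2 and the dimethoxymethyl group on C7. The six carbons C8, C9, C5, C6, C4 and C1 are the ring of benzene, the second molecule on the right. C8-C9, C8-C1, C5-C6 and C6-C4, single bonds on the left, gain double-bond character. And the stereocentres drawn at C7, C8 and C6? They are gone on the right.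

Both levels are run on one set of geometries, from B3LYP-D3(BJ)/def2-SVP; electronic energies in the gas phase are used throughout; a reaction energy is the difference between the separate, relaxed molecules of the two sides. The reaction energy of this step is -1.1 kcal/mol at M06-2X/def2-TZVP, 2.2 kcal/mol at ωB97M-V/def2-TZVP, a shift of +3.3 kcal/mol; the reaction energy's sign turns between the two levels. Within the class, over 149 counted steps, the shift has a median of +3.3 kcal/mol, eight of ten from +2.9 kcal/mol to +3.8 kcal/mol; this step is among those counted and lies inside that span. With a further step of this class in hand, add 3.3 kcal/mol to its reaction energy at M06-2X/def2-TZVP to estimate the one at ωB97M-V/def2-TZVP, usually to within 0.5 kcal/mol, as far as that span reaches from the median; such a margin covers the move from one level to the other and says nothing of the error left at the second. Worked on this step, -1.1 kcal/mol plus 3.3 kcal/mol makes 2.2 kcal/mol: the value at ωB97M-V/def2-TZVP, to the tenth.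

How often such an estimate holds was counted on some computed cases of the class; for further cases it may hold less often.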